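Bonds to make in `CN(C)C(=O)[C:5]#[N+:4][S-:8].CC(C)(C)[C:9]#[CH:1]>>CN(C)C(=O)[c:5]1[n:4][s:8][cH:1][c:9]1C(C)(C)C`: C5-C9 and S8-C1. Nothing breaks as drawn, while C5-N4 and C9-C1 are both triple bonds on the left and ring bonds on the right.

As drawn, from left to right, this step is a 1,3-dipolar cycloaddition of a nitrile sulfide to an alkyne.

Now the two molecules on the left, one at a time. In `CN(C)C(=O)[C:5]#[N+:4][S-:8]` the reacting atoms form a chain of three: C5, N4 and S8. C5 is triple-bonded to N4, N4 carries the formal positive charge, and S8 at the end of the chain carries the formal negative charge. C5 also holds the carbonyl carbon of the dimethylamide group, whose nitrogen bears two methyl groups. S8 has no substituent and is bonded to N4 alone. The ends of the chain, C5 and S8, are the atoms that take new partners, and N4 in the middle gets no new bond.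

The partner `CC(C)(C)[C:9]#[CH:1]` is a terminal alkyne, with C1 and C9 joined by the triple bond. C1 carries the one hydrogen. C9 carries the tert-butyl group, a quaternary carbon with three methyl groups. Each alkyne carbon takes one new partner: C9 pairs with C5, and C1 pairs with S8. This pairing joins the two substituted carbons, C5 and C9, to each other and puts the hydrogen-bearing C1 on sulfur.

New in `CN(C)C(=O)[c:5]1[n:4][s:8][cH:1][c:9]1C(C)(C)C` is a five-membered ring, closed by C5-C9 and S8-C1, and the formal charges of the left-hand side are gone. C5 now bears the dimethylamide group, C9 the tert-butyl group and C1 its hydrogen, while S8 is bonded to N4 and C1.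

B3LYP-D3(BJ)/def2-SVP for energies, geometries and harmonic frequencies alike, ideal gases at 298.15 K and 1 atm each; in this class two molecules meet at the saddle point, and barriers count from the separated molecules.

The Gibbs free energy of activation is the electronic barrier plus the changes in zero-point energy and thermal enthalpy, plus the entropy term, which is minus the temperature times the change in entropy.

A correction of +13.3 kcal/mol leads from 8.1 kcal/mol in electronic energy to 21.4 kcal/mol in free energy.

The entropy term alone comes to +12.8 kcal/mol: at the saddle point two molecules move as one unit, and free motion has turned into vibration.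

337 reactions of the class are counted: their median correction is +12.0 kcal/mol, and four of five run from +10.6 kcal/mol to +13.8 kcal/mol; here it lies inside that range.

Among these reactions a correction of +12.0 kcal/mol brought the electronic barrier to the one in free energy, within a margin of 1.8 kcal/mol, in at least four cases in five.

8.1 kcal/mol plus 12.0 kcal/mol makes 20.1 kcal/mol; computed: 21.4 kcal/mol; the gap, 1.3 kcal/mol, lies inside the margin.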